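`C[C:9]1(C)[S:6][CH:2]=[CH:5][CH:1]=[C:7]1[N+](=O)[O-]`

Two methyl groups sit on C9, the saturated ring carbon bonded to S6, and a nitro group sits on its ring neighbour C7, while C2, C5 and C1 each carry one hydrogen, in the reaction as drawn: `C[C:9]1(C)[S:6][CH:2]=[CH:5][CH:1]=[C:7]1[N+](=O)[O-]>>C[C:9](C)=[C:7]([N+](=O)[O-])/[CH:1]=[CH:5]\[CH:2]=[S:6]`. The step drawn here, read from left to right, is a six-electron ring opening of a 2H-thiopyran, in which the bond from sulfur to the saturated ring carbon breaks, to an open-chain thiocarbonyl compound with a cis middle double bond. The reactant is a six-membered ring of one sulfur atom and five carbon atoms, with two ring double bonds joined by one single bond. The product has no ring: the same six atoms form an open chain, with sulfur double-bonded to carbon at one end and a carbon bearing two methyl groups at the other. The one bond that breaks is S6-C9, and no bond forms between atoms that are unbonded in the reactant. S6-C2 rises to a double bond, which makes the thiocarbonyl end of the product. C9-C7 rises to a double bond at the opposite end of the chain, and C1-C5 rises to a double bond in the middle of it. C7-C1 drops to a single bond, and C5-C2 drops to a single bond. S6 is bonded to two carbon atoms in the reactant and to C2 alone in the product. C7 is doubly bonded in both structures, to C1 in the reactant and to C9 in the product. Both reaction energies are differences between the reactant and the product, each at its lowest located minimum, product side less reactant side; the level is B3LYP-D3(BJ)/def2-SVP in the gas phase, for geometries and harmonic frequencies too; throughout this class one molecule becomes another. This step's reaction energy: 20.9 kcal/mol in electronic energy, 19.5 kcal/mol with zero-point energy; the correction is -1.4 kcal/mol. Zero-point energy is what vibrations hold even at absolute zero; the number of molecules stays the same, so no free motion is traded for vibration: the correction comes from vibrations that have grown stiffer or softer. Across all classes, over 14,077 computed steps in which one molecule becomes another (none larger than 26 non-hydrogen atoms), the median correction is 0.0 kcal/mol, four in five from -0.9 kcal/mol to +1.8 kcal/mol; for a step whose class is not counted, that gives: the electronic reaction energy as it stands, margin 1.8 kcal/mol. Within the class, over 290 counted steps, the correction has its median at -1.0 kcal/mol; -1.2 kcal/mol to -0.8 kcal/mol holds four of five; the step told here stands under that range. On a further step of the class the estimate of the reaction energy with zero-point energy is its electronic reaction energy less 1.0 kcal/mol, give or take 0.2 kcal/mol (how far that range reaches from its median); the margins told here describe the correction's spread, not the reaction energy's accuracy. This step by the coarser rule: 20.9 kcal/mol unchanged, against 19.5 kcal/mol from the calculation, a gap of 1.4 kcal/mol, inside that rule's margin of 1.8 kcal/mol. Worked with the class's median, 20.9 kcal/mol less 1.0 kcal/mol comes to 19.9 kcal/mol, 0.4 kcal/mol from the computed 19.5 kcal/mol, outside the class's margin of 0.2 kcal/mol; here the class's rule comes nearer.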